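As drawn in `CCO[C@@H:6]([CH:8]=[CH2:9])[O:3][C:2]#[N:4]>>CCO/[CH:6]=[CH:8]\[CH2:9][N:4]=[C:2]=[O:3]`, C6 of the reactant carries four different groups: an ethoxy group, a hydrogen, a vinyl group made up of C8 and C9, and the oxygen O3 of the cyanate unit. C6 is therefore a stereocentre, and it is drawn with a defined configuration. Next to C6 stands C8, which bears one hydrogen, and at the end of the vinyl group stands C9, a methylene end with two hydrogens. In the cyanate unit O3 is bonded to C2, and C2 is triply bonded to N4, a terminal nitrogen with no other substituent. The ethyl group lies outside the reacting atoms, and its oxygen is attached directly to C6.

As drawn, from left to right, this step is a [3,3]-sigmatropic rearrangement of an allylic cyanate or thiocyanate to an isocyanate or isothiocyanate.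

Read from the labels, the step forms one bond and breaks one. N4-C9 forms, joining the terminal nitrogen of the cyanate unit to the methylene end of the vinyl group. O3-C6 breaks, detaching the cyanate oxygen from the carbon that bears the ethoxy group. Four further bonds change their order. C2-O3 rises to a double bond, and N4-C2 goes from a triple to a double bond. C6-C8 rises to a double bond, and C8-C9 drops to a single bond.

The product is an isomer of the reactant, with the same atoms in a new connection. C6 now holds the ethoxy group and a hydrogen on a carbon-carbon double bond, and is a stereocentre no longer. That double bond is drawn with the ethoxy oxygen and C9 on the same side. C9 has become a methylene group between C8 and N4, and N4, C2 and O3 form a chain joined by two double bonds. At the saddle point the reacting atoms form a ring of six atoms: O3, C2, N4, C9, C8 and C6.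

At B3LYP-D3(BJ)/def2-SVP in the gas phase: electronic energies, counted from the minimum at the reactant end of the path; a bond's progress is the share made of its change in Wiberg bond order between the path's two ends. 8.3 kcal/mol up to the saddle point, -29.4 kcal/mol from end to end of the path. At the saddle point N4-C9 measures 2.64 Å (bond order 0.12) and O3-C6 measures 2.13 Å (bond order 0.25). There the two forming and breaking bonds have come 40% of their way on the mean; in its class, 162 steps computed alike, the median is 38% and eight of ten lie between 34% and 41%: this step lies at the upper edge of that span, within a point of its end. Halved at the median of their reaction energies, -29.8 kcal/mol, these steps show a median of 36% at the saddle points of the more downhill half and of 40% in the other half: in this class the bonds have come less far at the saddle points of the more downhill steps; this step is of the less downhill half. Three classes, computed alike and ordered by their median reaction energies, each with that median and, behind it, the median of how far the bonds have come at its saddle points: a 1,3-dipolar cycloaddition of a nitrile ylide to an alkene, 166 steps: -61.9 kcal/mol, 23%; this step's class, 162 steps: -29.8 kcal/mol, 38%; a Chugaev elimination, 42 steps: +2.6 kcal/mol, 45%. On a next step of this step's class allow for 4 points to either side of the class's median: eight of ten or more of its steps lie within that; less far the more downhill that next step is. At the more reliable ωB97M-V/def2-TZVP the median reaction energy for the 1,3-dipolar cycloaddition of a nitrile ylide to an alkene would be about -70 kcal/mol in place of -61.9 kcal/mol.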